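We start from the bonds that have to be made and broken in `C[CH:3]=[CH2:6].C=[C:4](C)[CH:8](N)[OH:9]>>N[CH:8]=[O:9].C=[C:4](C)[CH:3](C)[CH3:6]`. H9-C6 forms, and C4-C3 forms. O9-H9 breaks, and C8-C4 breaks. C8-O9 rises to a double bond, and C3-C6 drops to a single bond. Reading the board from left to right, we see H9 pass from O9 to C6 and C4 pass from C8 to C3. The amino group stays on C8, and we can write that fragment on its own as `NC=O`. C4 keeps its methyl group and its methylene end on both sides of the arrow, and it ends up in `C=C(C)C(C)C`.

At the saddle point the reacting atoms form a ring of six atoms: H9, C6, C3, C4, C8 and O9, in that order around the ring. That saddle point and the minima on both sides are optimised at B3LYP-D3(BJ)/def2-SVP. Every other level on our board is a single point on those geometries.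

So let us ask plainly what stands open. How high is the barrier at each level? What reaction energy does each level give? And how far does each barrier lie from the one at the level of the optimisation? We keep one line on the board for each level, with barrier, reaction energy and shift side by side.

What follows is electronic energy at B3LYP-D3(BJ)/def2-SVP in the gas phase wherever nothing else is named, with each barrier counted from the separated molecules. We begin our top line with the calculation's a barrier of 54.0 kcal/mol in electronic energy above the separated molecules at B3LYP-D3(BJ)/def2-SVP in the gas phase. Beside it we write a -28.9 kcal/mol reaction energy in electronic energy between the separate, relaxed molecules of the two sides at B3LYP-D3(BJ)/def2-SVP in the gas phase.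

The second line belongs to B3LYP/def2-SVP. Here the calculation has a barrier of 62.7 kcal/mol in electronic energy above the separated molecules at B3LYP/def2-SVP//B3LYP-D3(BJ)/def2-SVP in the gas phase. The entry for the whole reaction on this line is a -28.0 kcal/mol reaction energy in electronic energy between the separate, relaxed molecules of the two sides at B3LYP/def2-SVP//B3LYP-D3(BJ)/def2-SVP in the gas phase. Written as a shift, in electronic energy in the gas phase, the change from B3LYP-D3(BJ)/def2-SVP to B3LYP/def2-SVP//B3LYP-D3(BJ)/def2-SVP raises the barrier, counted from the separated molecules, by 8.8 kcal/mol.

The third line belongs to M06-2X/def2-TZVP. Its single point gives a barrier of 65.3 kcal/mol in electronic energy above the separated molecules at M06-2X/def2-TZVP//B3LYP-D3(BJ)/def2-SVP in the gas phase. For the whole reaction we enter a -25.0 kcal/mol reaction energy in electronic energy between the separate, relaxed molecules of the two sides at M06-2X/def2-TZVP//B3LYP-D3(BJ)/def2-SVP in the gas phase. On the shift, in electronic energy in the gas phase, the change from B3LYP-D3(BJ)/def2-SVP to M06-2X/def2-TZVP//B3LYP-D3(BJ)/def2-SVP raises the barrier, counted from the separated molecules, by 11.3 kcal/mol.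

The bottom line belongs to ωB97M-V/def2-TZVP. We enter the computed a barrier of 64.2 kcal/mol in electronic energy above the separated molecules at ωB97M-V/def2-TZVP//B3LYP-D3(BJ)/def2-SVP in the gas phase. Next to it goes a -26.7 kcal/mol reaction energy in electronic energy between the separate, relaxed molecules of the two sides at ωB97M-V/def2-TZVP//B3LYP-D3(BJ)/def2-SVP in the gas phase. The line closes with its shift: in electronic energy in the gas phase, the change from B3LYP-D3(BJ)/def2-SVP to ωB97M-V/def2-TZVP//B3LYP-D3(BJ)/def2-SVP raises the barrier, counted from the separated molecules, by 10.2 kcal/mol.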